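In `Br[c:1]1o[cH:9][cH:6][cH:8]1.O=C[C:4](Br)=[CH2:7]>>O=C[C@@:4]1(Br)[C@@H:9]2O[C@@:1](Br)([CH:8]=[CH:6]2)[CH2:7]1`, the bonds to be made are C1-C7 and C9-C4, and none has to be broken outright. As drawn, from left to right, this step is a Diels-Alder reaction.

Two molecules stand on the left. One is a furan, `Br[c:1]1[cH:8][cH:6][cH:9]o1`: a five-membered ring of one oxygen and the carbons C1, C8, C6 and C9, with a bromine on C1 and a hydrogen on each of the other three. The other is `[CH2:7]=[C:4](Br)C=O`, an open-chain aldehyde in which the double bond C7-C4 joins a methylene end, C7, to C4, and C4 carries a bromine and the formyl group. One molecule stands on the right, `O=C[C@:4]1(Br)[CH2:7][C@:1]2(Br)[CH:8]=[CH:6][C@H:9]1O2`. In it, C1-C8 drops to a single bond, C6-C9 drops to a single bond, and C7-C4 drops to a single bond, while C8-C6 rises to a double bond. The new carbon ring has six members, and the furan oxygen spans it as a bridge between C1 and C9. C1 holds bromine, the oxygen, C8 and C7; C9 holds hydrogen, the oxygen, C6 and C4. C4 holds bromine, the formyl group, C7 and C9, and C7 is a methylene group between C1 and C4.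

Reaction energies are differences between the separate, relaxed molecules of the two sides; one set of geometries, optimised at B3LYP-D3(BJ)/def2-SVP, serves both levels; electronic energies in the gas phase are used throughout. For this step the calculation gives a reaction energy of -1.5 kcal/mol at B3LYP/def2-SVP and of -11.2 kcal/mol at B3LYP-D3(BJ)/def2-SVP: the reaction energy shifts by -9.7 kcal/mol. Among the 4,069 steps counted for this class, the median shift is -9.3 kcal/mol, with eight of ten between -11.3 kcal/mol and -7.7 kcal/mol; this step, one of those counted, lies inside that span. With a further step of this class in hand, the class's rule gives its reaction energy at B3LYP-D3(BJ)/def2-SVP as the one at B3LYP/def2-SVP less 9.3 kcal/mol; the margin is 2.0 kcal/mol (how far the span above reaches from its median); the margin is on the shift between the two levels alone, not on how accurate either level is. On this step: -1.5 kcal/mol less 9.3 kcal/mol gives -10.8 kcal/mol; at B3LYP-D3(BJ)/def2-SVP the calculation gives -11.2 kcal/mol, 0.4 kcal/mol away, inside the margin.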